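This case is best read from the substituents outward. In `FC(F)(F)[C:1]([CH:2]=[C:9]=[O:3])=[O:4]`, C1 carries a trifluoromethyl group and is doubly bonded to O4. Its neighbour C2 bears the one hydrogen atom of the reacting pair and is doubly bonded to C9, and C9 is doubly bonded in turn to O3. C9 itself carries no trifluoromethyl group; that group stands two bonds away, on C1. The other molecule, `FC(F)(F)[C:10](C(F)(F)F)=[O:8]`, has a central carbon, C10, that carries two trifluoromethyl groups and is doubly bonded to O8. The drawing ends in `FC(F)(F)[C:1]1=[CH:2][C:9](=[O:3])[O:8][C:10](C(F)(F)F)(C(F)(F)F)[O:4]1`.

The step drawn here, read from left to right, is a [4+2] cycloaddition of an alpha-oxoketene with a carbonyl compound to a 1,3-dioxin-4-one.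

The drawn product holds a six-membered ring. That ring runs through C1, C2, C9, O8, C10 and O4, and O3 stands outside it, on C9. Two bonds form, O4-C10 and C9-O8. In the drawing, C1-C2 rises to a double bond, while O4-C1, C2-C9 and C10-O8 each drop to a single bond. C10 ends up with its two trifluoromethyl groups and two ring oxygen atoms, O4 and O8. C2 keeps its hydrogen atom, and C1 keeps its trifluoromethyl group.

The drawing leaves open the place of the transition state and the height of its barrier; those belong to the calculation. Unless something else is named, an energy here is an electronic energy at B3LYP-D3(BJ)/def2-SVP in the gas phase, and a barrier is counted from the complex of the two partners. Bond orders are Wiberg bond orders in the IAO basis.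

Where does the transition state lie? The transition state comes at 48% of the stretch of the path in which the bonds change. How far have O4-C10 and C9-O8 come at that point? In the optimised path, at 48% of the stretch of the path in which the bonds change the electronic energy at B3LYP-D3(BJ)/def2-SVP in the gas phase is 4.2 kcal/mol above the complex of the two partners, with O4-C10 at 1.94 Å (bond order 0.31), C9-O8 at 2.07 Å (0.21). Judged by how far the bond changes have come, the transition state is early.

How high is the barrier? The calculation gives a barrier in electronic energy above the complex of the two partners at B3LYP-D3(BJ)/def2-SVP in the gas phase that comes to 4.2 kcal/mol. Beside it stands a barrier in electronic energy above the complex of the two partners at ωB97M-V/def2-TZVP//B3LYP-D3(BJ)/def2-SVP in the gas phase that comes to 7.2 kcal/mol. Along the path the bonds change in one stage.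

The bonds to look at next are O4-C10 and C9-O8 again, at the closing part of the stretch, where at 99% of the stretch of the path in which the bonds change the electronic energy at B3LYP-D3(BJ)/def2-SVP in the gas phase is 16.5 kcal/mol below the complex of the two partners, with O4-C10 at 1.44 Å (bond order 0.89), C9-O8 at 1.44 Å (0.87).

At 99% of that stretch the path is not yet at its end: the energy there lies 5.8 kcal/mol above the minimum at the product end of the path. The step as drawn carries, in the calculation, a reaction energy in electronic energy between the minima at the two ends of the path at B3LYP-D3(BJ)/def2-SVP in the gas phase that comes to -22.3 kcal/mol.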